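`OC[CH:3](O)[N+:2]#[C-:6]`

A: The bonds change inside a ring of three atoms: C3, N2 and C6. In `OC[CH:3](O)[N+:2]#[C-:6]>>OC[CH:3](O)[C:6]#[N:2]` the isocyano group is attached through nitrogen; C3-N2 breaks and C3-C6 forms, and a nitrile is left on the carbon that carries the hydroxyl group.

B: And the second reaction?

A: `O=C(O)C[CH:3](O)[N+:2]#[C-:6]>>O=C(O)C[CH:3](O)[C:6]#[N:2]`. The ring and the hydroxyl group on C3 are as drawn in the other reaction. What changes is the other group on C3: hydroxymethyl in one member, carboxymethyl in the other.

B: In both, a methylene carbon is what touches C3. The oxygen-bearing part differs one atom further out. How high is each barrier? How far has each bond come at the saddle point? Where does the charge sit?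

A: A convention for the energies: energies are given in electronic energy at ωB97M-V/def2-TZVP//B3LYP-D3(BJ)/def2-SVP in the gas phase, unless something else is named, and a barrier is counted from the minimum at the reactant end of the path. The calculation finds that going from the hydroxymethyl member to the carboxymethyl member raises the barrier in electronic energy above the minimum at the reactant end of the path at ωB97M-V/def2-TZVP//B3LYP-D3(BJ)/def2-SVP in the gas phase by 1.3 kcal/mol, from 34.6 kcal/mol to 35.9 kcal/mol.

B: Where does the step end in each case?

A: Computed, the reaction energy in electronic energy between the minima at the two ends of the path at ωB97M-V/def2-TZVP//B3LYP-D3(BJ)/def2-SVP in the gas phase for the hydroxymethyl member, -15.1 kcal/mol, and that for the carboxymethyl member, -15.5 kcal/mol, are about the same. As for the place of the saddle point along the path, the transition state is central in both members.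

B: Then the bonds. The varied group stands on C3, and both bonds involve C3. Take the breaking one.

A: A word on terms: by bond order is meant the Wiberg bond order in the IAO basis, by charge the IAO charge, at B3LYP-D3(BJ)/def2-SVP. For the bond to nitrogen, the share of its change in bond order that C3-N2 has made at the transition state of the hydroxymethyl member, 74%, is larger than that at the transition state of the carboxymethyl member, 66%.

B: And the new bond to C6?

A: There the share of its change in bond order that C3-C6 has made at the transition state of the carboxymethyl member, 38%, is larger than that at the transition state of the hydroxymethyl member, 29%. Within one member, at the transition state of the hydroxymethyl member, C3-C6 is less advanced than C3-N2.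

B: What does C3 itself carry at the saddle point?

A: In the optimised structures, the charge on C3 at the transition state of the hydroxymethyl member, 0.23 e, and that at the transition state of the carboxymethyl member, 0.23 e, are about the same.

B: The isocyano group, then. What sits on nitrogen?

A: The two saddle points have -0.29 e on N2 at the transition state of the hydroxymethyl member and -0.27 e on N2 at the transition state of the carboxymethyl member.

B: And on the carbon end of it?

A: For that atom, the charge on C6 at the transition state of the hydroxymethyl member, -0.20 e, is more negative than that at the transition state of the carboxymethyl member, -0.15 e.

B: Does the charge on C6 go along with the barrier in this pair?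

A: In this pair the lower barrier in electronic energy above the minimum at the reactant end of the path at ωB97M-V/def2-TZVP//B3LYP-D3(BJ)/def2-SVP in the gas phase goes with the more negative charge on C6 at the transition state.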